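A: Start from `CC[c:4]1[n:9][n:2][nH:1][cH:8]1`. It is a five-membered ring holding three nitrogens in a row, N1, N2 and N9, and two carbons, C4 and C8. C4 carries the ethyl group and is bonded to N9. C8 carries a hydrogen and is bonded to N1, which has a hydrogen of its own.

B: And the products?

A: `CC[C:4]#[CH:8]` and `[N-:9]=[N+:2]=[NH:1]`. The ring comes apart into a two-carbon fragment and a three-nitrogen fragment. C4-N9 breaks and C8-N1 breaks. The ethyl group stays on C4, and the hydrogen stays on N1.

B: So two ring bonds are lost in the same step, and nothing new is formed between the fragments. What about the bonds that remain?

A: As drawn, the carbon pair ends as an alkyne with C8 as its terminal carbon. The nitrogen chain ends with formal charges, positive on N2 and negative on N9.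

B: Then the open points are plain. How high is the saddle point above the ring? Where do the separated fragments lie? And how far does each answer depend on the level chosen?

A: One convention before any number: what follows is electronic energy at B3LYP-D3(BJ)/def2-SVP in the gas phase wherever nothing else is named, with each barrier counted from the minimum at the reactant end of the path. The saddle point and the minima on both sides were optimised there, and every other level is a single point on those geometries.

B: Give me the geometry's own level, then.

A: For the opening of the ring the calculation finds a barrier of 86.8 kcal/mol in electronic energy above the minimum at the reactant end of the path at B3LYP-D3(BJ)/def2-SVP in the gas phase.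

B: And the other levels, one after another?

A: Leaving out the dispersion term yields a barrier of 87.2 kcal/mol in electronic energy above the minimum at the reactant end of the path at B3LYP/def2-SVP//B3LYP-D3(BJ)/def2-SVP in the gas phase. Next comes a barrier of 91.1 kcal/mol in electronic energy above the minimum at the reactant end of the path at M06-2X/def2-TZVP//B3LYP-D3(BJ)/def2-SVP in the gas phase. The fourth value is a barrier of 91.7 kcal/mol in electronic energy above the minimum at the reactant end of the path at ωB97M-V/def2-TZVP//B3LYP-D3(BJ)/def2-SVP in the gas phase.

B: Now the fragments against the ring.

A: The optimised end points give a reaction energy of 63.8 kcal/mol in electronic energy between the minima at the two ends of the path at B3LYP-D3(BJ)/def2-SVP in the gas phase. In the same order of levels, the single points yield a reaction energy of 62.8 kcal/mol in electronic energy between the minima at the two ends of the path at B3LYP/def2-SVP//B3LYP-D3(BJ)/def2-SVP in the gas phase, then a reaction energy of 62.6 kcal/mol in electronic energy between the minima at the two ends of the path at M06-2X/def2-TZVP//B3LYP-D3(BJ)/def2-SVP in the gas phase. The remaining one is a reaction energy of 65.4 kcal/mol in electronic energy between the minima at the two ends of the path at ωB97M-V/def2-TZVP//B3LYP-D3(BJ)/def2-SVP in the gas phase.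

B: Back to the barrier. What does each change of level amount to, counted against the level of the geometry?

A: In the same order: going from B3LYP-D3(BJ)/def2-SVP to B3LYP/def2-SVP//B3LYP-D3(BJ)/def2-SVP, in electronic energy in the gas phase, moves the barrier, counted from the minimum at the reactant end of the path, by 0.3 kcal/mol, which counts as about the same.

B: And the two others?

A: Going from B3LYP-D3(BJ)/def2-SVP to M06-2X/def2-TZVP//B3LYP-D3(BJ)/def2-SVP, in electronic energy in the gas phase, raises the barrier, counted from the minimum at the reactant end of the path, by 4.2 kcal/mol. Going from B3LYP-D3(BJ)/def2-SVP to ωB97M-V/def2-TZVP//B3LYP-D3(BJ)/def2-SVP, in electronic energy in the gas phase, raises the barrier, counted from the minimum at the reactant end of the path, by 4.9 kcal/mol.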